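`C/[CH:1]=[CH:3]\[C:5](O)=[O:2]`

Look at the ring of four atoms at the saddle point, C1, C3, C5 and O2, in which the bonds change in this step: `C/[CH:1]=[CH:3]\[C:5](O)=[O:2]>>C[CH:1]1[O:2][C:5](O)=[CH:3]1`. The steps classed with this one are steps that start from one molecule, taken from a public data set and computed anew; they share one pattern of bonds with it: a carbon-oxygen bond forms, a carbon-carbon single bond becomes a double bond, a carbon-carbon double bond becomes a single bond and a carbon-oxygen double bond becomes a single bond. Membership goes by the changing bonds and by which of them share an atom, not by what else the molecule bears; the largest member has 8 non-hydrogen atoms.

Which molecule do you start from? It is a carboxylic acid with a chain of four carbons and one carbon-carbon double bond, C1-C3, and you see the methyl group and the acid group drawn cis across that bond. What does each reacting atom carry? C1 bears the methyl group and one hydrogen. C3 bears one hydrogen and is joined to the acid carbon C5. C5 bears a hydroxyl group and the carbonyl oxygen O2, and O2 has no other neighbour. Which bonds change? Between the carbonyl oxygen and the methyl-bearing carbon, the new bond C1-O2 forms. C1-C3 drops to a single bond. C3-C5 rises to a double bond. C5-O2 drops to a single bond. And what do you get? You get a four-membered ring with O2 as its one oxygen: C1 is now a saturated carbon, C3 keeps its hydrogen on the new double bond, and C5 at the other end of that double bond carries two oxygens, the hydroxyl group and ring oxygen O2.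

Both barriers count from the minimum at the reactant end of the path, at B3LYP-D3(BJ)/def2-SVP in the gas phase, with geometries and harmonic frequencies of that level; in this class one molecule passes through the saddle point. The energy that vibrations keep at absolute zero, the zero-point energy, differs between starting point and saddle point: that difference is added to the electronic barrier. In electronic energy the barrier is 59.8 kcal/mol, with zero-point energy 58.4 kcal/mol: this step's correction comes to -1.4 kcal/mol. Four in five of 108 counted steps of the class show a correction from -1.6 kcal/mol to -0.3 kcal/mol, median -0.9 kcal/mol; this step's correction lies inside that range. A margin of 0.7 kcal/mol around the electronic barrier less 0.9 kcal/mol took in at least four in five of these steps: keep it for a further step. Applied here the rule yields 58.9 kcal/mol, the calculation 58.4 kcal/mol; that leaves 0.5 kcal/mol, which is inside the margin.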